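As drawn in `c1ccc([C:2](/[CH:8]=[CH:6]/COC[CH:7]=[CH2:4])=[CH2:1])nc1>>c1ccc([C:2]2=[CH:8][C@@H:6]3COC[C@@H:7]3[CH2:4][CH2:1]2)nc1`, C2 bears a pyridine ring, attached through the ring carbon next to the nitrogen, and is double-bonded to the methylene end C1. Its third bond runs to C8, a carbon with one hydrogen, and C8 is double-bonded to C6, which also bears one hydrogen. From C6 a tether of three atoms, a methylene group, an ether oxygen and a second methylene group, leads to C7. C7 bears one hydrogen and is double-bonded to the methylene end C4. The reactant is an open chain on the pyridine ring: C1, C2, C8 and C6 make up a conjugated diene, and C7 and C4 make up an alkene at the other end of the tether. In one step, C6-C7 forms and C1-C4 forms; C6-C8, C2-C1 and C7-C4 each drop to a single bond, and C8-C2 rises to a double bond. The product holds a new six-membered carbocycle with C1 and C4 as methylene groups. C6 and C7, each with one hydrogen, are the two atoms that this ring shares with a new five-membered ring containing the tether.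

For this reaction's class there is a card (a summary in numbers, counted over reactions of one class), made from 53 reactions that we computed ourselves; as drawn, each is an intramolecular Diels-Alder reaction; all of them start from a triene whose diene and alkene are joined by an ether tether; the card takes, of each reaction, the path that gives a cis ring fusion. Electronic energies throughout, at ωB97M-V/def2-TZVP//B3LYP-D3(BJ)/def2-SVP in the gas phase; barriers are measured from the minimum at the reactant end of the path. The barriers on the card centre on a median of 22.0 kcal/mol and, for eight of ten, stay between 20.1 kcal/mol and 26.0 kcal/mol. With each member left out in turn, the median of the others misses its barrier by 2.1 kcal/mol on the mean and comes within two kcal/mol for 68% of them. The other members' median gives this reaction 22.1 kcal/mol. Computed for this reaction itself, the barrier is 20.6 kcal/mol. Among the card's barriers this one lies inside the span that holds eight of ten. The estimate missed by 1.5 kcal/mol, too high; that is smaller than the card's mean error of 2.1 kcal/mol. Of the two forming bonds the card counts, in each reaction, the shorter and the longer; at the saddle point, the shorter forming bond (C1-C4 here) spans 2.12 Å to 2.23 Å over the card's middle eight tenths, is estimated at 2.19 Å and calculated at 2.18 Å; the longer forming bond (C6-C7 here) spans 2.26 Å to 2.42 Å over the card's middle eight tenths, is estimated at 2.33 Å and calculated at 2.38 Å.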